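Here is today's step, with its labels, and you read it from left to right: `O=C(c1cn[c:4]([N:5]=[N+:9]=[N-:7])[n:6]c1)C(F)(F)F>>O=C(c1cn[c:4]2[n:5][n:9][n:7][n:6]2c1)C(F)(F)F`. What sits on the reacting atoms? On the left, C4 is a carbon of a pyrimidine ring and carries the azido group, the chain N5, N9, N7, joined to C4 through N5. Right next to C4 in that ring stands N6, a ring nitrogen. The step drawn here, read from left to right, is an azide-tetrazole ring closure.

What else do you see in the molecule on the left? Its six-membered ring holds two nitrogens, one on each side of C4. Across the ring from C4 stands the carbon with the ketone, and the carbonyl carbon of that ketone bears the trifluoromethyl group. In the azido chain, N9 carries a formal plus charge and N7 a formal minus charge, and N7 is the end of the chain, bonded to N9 alone.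

And the molecule on the right? It has two fused rings and no formal charges. The six-membered ring shares C4 and N6 with a five-membered tetrazole ring, made up of C4, N5, N9, N7 and N6. Which bond is new? N6-N7 forms, and it closes the five-membered ring. Which bond is gone? None in the drawing. You can now count three ring bonds at N6, to C4, to its ring carbon and to N7, and two at N7, to N9 and to N6.

One set of geometries, optimised at B3LYP-D3(BJ)/def2-SVP, serves both levels; the energies are electronic, in the gas phase; reaction energies are differences between the reactant and the product, each at its lowest located minimum. At B3LYP/def2-SVP this step's reaction energy is 9.3 kcal/mol; at B3LYP-D3(BJ)/def2-SVP it is 8.4 kcal/mol, a shift of -0.9 kcal/mol. Within the class, over 401 counted steps, the median shift is -0.8 kcal/mol and eight of ten fall between -1.2 kcal/mol and -0.3 kcal/mol; this step, one of those counted, lies inside that span. Given a further step of the class, take 0.8 kcal/mol off the value at B3LYP/def2-SVP, and the result estimates its reaction energy at B3LYP-D3(BJ)/def2-SVP, allowing 0.5 kcal/mol, as far as that span reaches from the median; what the margin covers is the shift's spread among the counted steps, not the error of either level. For this step the rule yields 9.3 kcal/mol less 0.8 kcal/mol, that is 8.5 kcal/mol; the calculation at B3LYP-D3(BJ)/def2-SVP has 8.4 kcal/mol; 0.1 kcal/mol apart, inside the margin.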